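`[BH3-:7][NH3+:5].C[C:9](C)=[N:4]c1ccccc1Cl`

Two methyl groups sit on C9 of the imine `C[C:9](C)=[N:4]c1ccccc1Cl`, and a phenyl ring carrying chlorine on the carbon next to its point of attachment sits on N4. C9 and N4 share the double bond, and N4 bears no hydrogen. In the amine borane `[BH3-:7][NH3+:5]`, B7 and N5 are joined by a single bond and each bears three hydrogens, among them H7 on B7 and H5 on N5. The formal charges are drawn as minus on B7 and plus on N5, and the molecule as a whole is neutral. The reaction as drawn is `[BH3-:7][NH3+:5].C[C:9](C)=[N:4]c1ccccc1Cl>>[BH2:7][NH2:5].C[CH:9](C)[NH:4]c1ccccc1Cl`. As drawn, from left to right, this step is a transfer of two hydrogens from an amine borane to an imine.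

Each molecule takes part through two neighbouring atoms: B7 and N5 in the amine borane, C9 and N4 in the imine. The hydrogen H7 passes from boron to carbon: B7-H7 breaks and the new bond H7-C9 forms. The hydrogen H5 passes from one nitrogen to the other: H5-N5 breaks and the new bond H5-N4 forms. Two bonds thus form and two break, and none of the four involves a methyl group or the chlorinated ring. With a hydrogen now on each of its two atoms, C9-N4 drops to a single bond. New in the products are a secondary amine, in which C9 bears the former H7 beside its two methyl groups and N4 bears the former H5 beside its ring, and a boron-nitrogen molecule with two hydrogens on each of B7 and N5 and no formal charges as drawn.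

Counted from the separated molecules; in this class two molecules meet at the saddle point; all at B3LYP-D3(BJ)/def2-SVP, geometries and harmonic frequencies too, as ideal gases at 298.15 K and 1 atm each. Added here are the changes in zero-point energy and thermal enthalpy and the entropy term, which is minus the temperature times the change in entropy. 6.4 kcal/mol in electronic energy, 17.8 kcal/mol in free energy: a correction of +11.4 kcal/mol. The entropy term alone comes to +13.7 kcal/mol: at the saddle point two molecules move as one unit, and free motion has turned into vibration. 51 reactions counted for the class: a median correction of +10.0 kcal/mol, four in five between +9.1 kcal/mol and +11.7 kcal/mol; here it lies inside that range. Among these reactions a correction of +10.0 kcal/mol brought the electronic barrier to the one in free energy, within a margin of 1.7 kcal/mol, in at least four cases in five. Here: 16.4 kcal/mol by the sum, 17.8 kcal/mol by the calculation: 1.4 kcal/mol apart, inside the margin. With the geometries unchanged, a better level, ωB97M-V/def2-TZVP, gives this step an electronic barrier of 14.4 kcal/mol.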